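Start with the ring in `C[C@H:4]1[CH2:1][C:6](c2ccccc2F)=[N:8]1`. The ring has four atoms. C4 carries a methyl group and a hydrogen, and C1 is a plain methylene. C6 carries the fluorophenyl group, its fluorine on the aryl carbon next to the point of attachment. N8 has no substituent, and a double bond joins it to C6.

The step as drawn is `C[C@H:4]1[CH2:1][C:6](c2ccccc2F)=[N:8]1>>C/[CH:4]=[N:8]\[C:6](c1ccccc1F)=[CH2:1]`. As drawn, from left to right, this step is a four-electron ring opening of a 1-azetine. In the same step C1-C4 breaks, C1-C6 rises to a double bond, N8-C4 rises to a double bond and C6-N8 drops to a single bond. What comes out is an open chain: C6 still holds the fluorophenyl group, and C4 still holds the methyl group.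

How high is the saddle point between these two structures? Does that height stay put when the kind of energy changes, or when the method changes? And which end of the step lies lower?

What follows is electronic energy at ωB97M-V/def2-TZVP on geometries from B3LYP-D3(BJ)/def2-SVP in the gas phase wherever nothing else is named, with each barrier counted from the reactant at its lowest located minimum. The ring opening starts from a barrier of 42.4 kcal/mol in electronic energy above the reactant at its lowest located minimum at ωB97M-V/def2-TZVP//B3LYP-D3(BJ)/def2-SVP in the gas phase.

Zero-point energy is the vibrational energy that a molecule keeps even at absolute zero. With that term included, the step has a barrier of 40.6 kcal/mol in electronic energy with zero-point energy above the reactant at its lowest located minimum at ωB97M-V/def2-TZVP//B3LYP-D3(BJ)/def2-SVP in the gas phase. The next rung is a barrier of 40.5 kcal/mol in enthalpy above the reactant at its lowest located minimum at ωB97M-V/def2-TZVP//B3LYP-D3(BJ)/def2-SVP in the gas phase. After that comes a barrier of 40.7 kcal/mol in free energy (harmonic, 1 atm) above the reactant at its lowest located minimum at ωB97M-V/def2-TZVP//B3LYP-D3(BJ)/def2-SVP in the gas phase. A different handling of the low modes gives a barrier of 40.8 kcal/mol in free energy (low modes after Grimme, 1 atm) above the reactant at its lowest located minimum at ωB97M-V/def2-TZVP//B3LYP-D3(BJ)/def2-SVP in the gas phase. The standard state is the last switch to try. On the harmonic route the step shows a barrier of 40.7 kcal/mol in free energy (harmonic, 1 M) above the reactant at its lowest located minimum at ωB97M-V/def2-TZVP//B3LYP-D3(BJ)/def2-SVP in the gas phase. With the low modes handled as before, it shows a barrier of 40.8 kcal/mol in free energy (low modes after Grimme, 1 M) above the reactant at its lowest located minimum at ωB97M-V/def2-TZVP//B3LYP-D3(BJ)/def2-SVP in the gas phase.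

Now hold the geometries fixed and swap the method. On the geometries optimised at B3LYP-D3(BJ)/def2-SVP, the saddle point's and those of the minima on both sides, the barrier in electronic energy above the reactant at its lowest located minimum in the gas phase comes to 39.0 kcal/mol at B3LYP-D3(BJ)/def2-SVP, 42.1 kcal/mol at M06-2X/def2-TZVP, 42.5 kcal/mol at PBE0-D3(BJ)/def2-SVP, 44.9 kcal/mol at ωB97X-D/def2-SVP and 42.4 kcal/mol at ωB97M-V/def2-TZVP.

Take the geometry's own method as the reference for each of the others. In electronic energy in the gas phase, the change from B3LYP-D3(BJ)/def2-SVP to M06-2X/def2-TZVP//B3LYP-D3(BJ)/def2-SVP raises the barrier, counted from the reactant at its lowest located minimum, by 3.1 kcal/mol. Beside it, in electronic energy in the gas phase, the change from B3LYP-D3(BJ)/def2-SVP to PBE0-D3(BJ)/def2-SVP//B3LYP-D3(BJ)/def2-SVP raises the barrier, counted from the reactant at its lowest located minimum, by 3.5 kcal/mol. For the remaining method, in electronic energy in the gas phase, the change from B3LYP-D3(BJ)/def2-SVP to ωB97X-D/def2-SVP//B3LYP-D3(BJ)/def2-SVP raises the barrier, counted from the reactant at its lowest located minimum, by 5.9 kcal/mol.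

Where does the step end up? The ring opening has a reaction energy of 2.5 kcal/mol in electronic energy between the minima at the two ends of the path at ωB97M-V/def2-TZVP//B3LYP-D3(BJ)/def2-SVP in the gas phase. It also has a reaction energy of -1.5 kcal/mol in electronic energy between the minima at the two ends of the path at B3LYP-D3(BJ)/def2-SVP in the gas phase.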